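`C[CH2:3][CH:4](N)/[CH:7]=[CH:1]\[CH3:8]`

Six atoms make up the ring in which the bonds change at the saddle point: C3, C4, C7, C1, C8 and H8. The reactant `C[CH2:3][CH:4](N)/[CH:7]=[CH:1]\[CH3:8]` already holds five of the six links. C3 is bonded to C4, the carbon that bears the amino group; C4 is bonded to C7; C7 and C1 share the double bond; C1 carries the methyl carbon C8; and H8 is one of the hydrogens on C8. The link still missing is the one between H8 and C3.

Reading the products against this chain gives the bookkeeping of the step. H8 leaves the methyl group, so C8-H8 breaks, and C3-H8 forms. C4-C3 breaks, which sets the ethyl group free with its new hydrogen as ethane, `CC`. In the remaining chain C8-C1 rises to a double bond, C7-C1 drops to a single bond, and C4-C7 rises to a double bond. The fragment left is the amino-substituted diene `C=C/C=C/N`. One molecule has become two, with a hydrogen handed across the ring from one end of the chain to the other.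

The saddle point and the minima on both sides of it were optimised at B3LYP-D3(BJ)/def2-SVP in the gas phase; each other level enters as a single point on those structures. Two questions are open. What does going from the geometry's own level to each of the other three do to the barrier? And how high is the barrier at each of them?

A convention comes before any energy: what follows is electronic energy at B3LYP-D3(BJ)/def2-SVP in the gas phase wherever nothing else is named, with each barrier counted from the minimum at the reactant end of the path.

The shifts are taken with the geometry's own level as the reference, starting with the level that shares its basis set. For that level, set against B3LYP-D3(BJ)/def2-SVP, B3LYP/def2-SVP//B3LYP-D3(BJ)/def2-SVP raises the barrier, counted from the minimum at the reactant end of the path, by 1.8 kcal/mol, both in electronic energy in the gas phase. Two levels with another basis set remain. For one of them, set against B3LYP-D3(BJ)/def2-SVP, M06-2X/def2-TZVP//B3LYP-D3(BJ)/def2-SVP raises the barrier, counted from the minimum at the reactant end of the path, by 8.6 kcal/mol, both in electronic energy in the gas phase. For the other, set against B3LYP-D3(BJ)/def2-SVP, ωB97M-V/def2-TZVP//B3LYP-D3(BJ)/def2-SVP raises the barrier, counted from the minimum at the reactant end of the path, by 10.3 kcal/mol, both in electronic energy in the gas phase.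

With the shifts stated, the heights themselves can be set side by side in the same order of levels: the barrier in electronic energy above the minimum at the reactant end of the path in the gas phase, always with the saddle point and the minima on both sides as optimised at B3LYP-D3(BJ)/def2-SVP, comes to 60.6 kcal/mol at B3LYP-D3(BJ)/def2-SVP, 62.3 kcal/mol at B3LYP/def2-SVP, 69.1 kcal/mol at M06-2X/def2-TZVP and 70.8 kcal/mol at ωB97M-V/def2-TZVP.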